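`F/[CH:8]=[CH:9]/[CH:6]=[CH2:7].Brc1ccc(C[CH:2]=[O:4])cc1`

The ring in which the bonds change has six atoms, C8, C9, C6 and C7 of a diene with C2 and O4 of an aldehyde, as the fluoro member draws it in `F/[CH:8]=[CH:9]/[CH:6]=[CH2:7].Brc1ccc(C[CH:2]=[O:4])cc1>>F[C@@H:8]1[CH:9]=[CH:6][CH2:7][O:4][C@H:2]1Cc1ccc(Br)cc1`. C8-C2 and C7-O4 are the two new bonds, and they tie the two ends of the diene to the two ends of the carbonyl group. In the same step C2-O4 drops to a single bond. C8-C9 drops to a single bond and C6-C7 drops to a single bond, while C9-C6 rises to a double bond.

The aldehyde is the same throughout: `[O:4]=[CH:2]Cc1ccc(Br)cc1`, with its carbonyl carbon C2 carrying a methylene group that leads to a bromophenyl ring. That ring stands outside the six atoms, and its bromine stays untouched. The diene is what varies, and the variation sits at one place: the group on C8, the diene end that bonds to C2. C7, the diene end that bonds to O4, is a methylene end in all six members.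

The diene `[CH2:8]=[CH:9][CH:6]=[CH2:7]` of the hydrogen member carries only hydrogen at this place, and C8 there is a second methylene end. In `[CH2:7]=[CH:6]/[CH:9]=[CH:8]/C` a methyl group sits on C8, joined through carbon. In `[CH2:7]=[CH:6]/[CH:9]=[CH:8]/[N+](=O)[O-]` a nitro group sits there, joined through a nitrogen with a formal positive charge, and one of its oxygens carries a formal negative charge. The remaining three form a group of their own as drawn, with a halogen atom bonded directly to C8: fluorine in `[CH2:7]=[CH:6]/[CH:9]=[CH:8]/F`, chlorine in `[CH2:7]=[CH:6]/[CH:9]=[CH:8]/Cl` and bromine in `[CH2:7]=[CH:6]/[CH:9]=[CH:8]/Br`. In each product, such as `Cl[C@@H:8]1[CH:9]=[CH:6][CH2:7][O:4][C@H:2]1Cc1ccc(Br)cc1`, the group stays on C8, and C8 now stands next to C2 in a six-membered ring that holds one oxygen and the double bond C9-C6.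

How high is the barrier for each of these six, and what changes along with it? What follows is electronic energy at ωB97M-V/def2-TZVP on geometries from B3LYP-D3(BJ)/def2-SVP in the gas phase, with each barrier counted from the separated molecules, wherever nothing else is named. The members are compared by their exo transition states, and the endo ones are left out. The lowest barrier in electronic energy above the separated molecules at ωB97M-V/def2-TZVP//B3LYP-D3(BJ)/def2-SVP in the gas phase in the series is 20.5 kcal/mol, for the nitro member. Against that, the highest barrier in electronic energy above the separated molecules at ωB97M-V/def2-TZVP//B3LYP-D3(BJ)/def2-SVP in the gas phase in the series is 25.7 kcal/mol, for the methyl member. The six barriers span a range of 5.2 kcal/mol between the lowest and the highest value of the barrier in electronic energy above the separated molecules at ωB97M-V/def2-TZVP//B3LYP-D3(BJ)/def2-SVP in the gas phase in the series. Among the halogen members, the barrier in electronic energy above the separated molecules at ωB97M-V/def2-TZVP//B3LYP-D3(BJ)/def2-SVP in the gas phase for the fluoro member, 24.5 kcal/mol, and that for the chloro member, 23.6 kcal/mol, are about the same. One further pair sets a halogen beside hydrogen on C8: the barrier in electronic energy above the separated molecules at ωB97M-V/def2-TZVP//B3LYP-D3(BJ)/def2-SVP in the gas phase for the hydrogen member, 24.4 kcal/mol, is higher than that for the bromo member, 23.2 kcal/mol.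

What, then, of the atom that carries the varying group? The bond orders are of Wiberg's kind, in the IAO basis and the charges are IAO charges, at B3LYP-D3(BJ)/def2-SVP. One quantity to ask about is the charge on C8. In rising order of the charge on C8 at the reactant end of the path: the hydrogen member, -0.29 e; the bromo member, -0.21 e; the chloro member, -0.15 e; the methyl member, -0.12 e; the nitro member, -0.09 e; the fluoro member, 0.14 e. Across the series the barrier in electronic energy above the separated molecules at ωB97M-V/def2-TZVP//B3LYP-D3(BJ)/def2-SVP in the gas phase shows no usable straight-line relation with the charge on C8 at the reactant end of the path.

A second quantity is the progress of the new bonds at the saddle point. The transition state is central in all six members. Which of the two new bonds has come further in the nitro member? C8-C2 stands at 41% of its change in bond order at the transition state of the nitro member, and C7-O4 stands at 43% of its change in bond order. At the transition state of the nitro member, C7-O4 and C8-C2 are about equally far along. Turning to the hydrogen member, C8-C2 stands at 47% of its change in bond order at the transition state of the hydrogen member, and C7-O4 stands at 36% of its change in bond order.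

How evenly do the two new bonds grow across the members? The halogen members come with a synchronicity of 0.88 at the transition state of the fluoro member, a synchronicity of 0.93 at the transition state of the chloro member and a synchronicity of 0.93 at the transition state of the bromo member. The other three come with a synchronicity of 0.86 at the transition state of the hydrogen member, a synchronicity of 0.92 at the transition state of the methyl member and a synchronicity of 0.97 at the transition state of the nitro member.

That leaves the other side of the step, the closed ring set against the two separate reactants. With hydrogen on C8 the calculation has a reaction energy of -28.8 kcal/mol in electronic energy between the separate, relaxed molecules of the two sides at ωB97M-V/def2-TZVP//B3LYP-D3(BJ)/def2-SVP in the gas phase for the hydrogen member. The methyl group on C8 comes with a reaction energy of -27.5 kcal/mol in electronic energy between the separate, relaxed molecules of the two sides at ωB97M-V/def2-TZVP//B3LYP-D3(BJ)/def2-SVP in the gas phase for the methyl member. The nitro group on C8 comes with a reaction energy of -29.5 kcal/mol in electronic energy between the separate, relaxed molecules of the two sides at ωB97M-V/def2-TZVP//B3LYP-D3(BJ)/def2-SVP in the gas phase for the nitro member. Fluorine on C8 comes with a reaction energy of -30.0 kcal/mol in electronic energy between the separate, relaxed molecules of the two sides at ωB97M-V/def2-TZVP//B3LYP-D3(BJ)/def2-SVP in the gas phase for the fluoro member. Chlorine on C8 comes with a reaction energy of -30.7 kcal/mol in electronic energy between the separate, relaxed molecules of the two sides at ωB97M-V/def2-TZVP//B3LYP-D3(BJ)/def2-SVP in the gas phase for the chloro member. Bromine on C8 comes with a reaction energy of -31.6 kcal/mol in electronic energy between the separate, relaxed molecules of the two sides at ωB97M-V/def2-TZVP//B3LYP-D3(BJ)/def2-SVP in the gas phase for the bromo member. Does the reaction energy go along with the barrier across these members? Among the six members, in seven of the nine pairs that differ in both, the lower barrier in electronic energy above the separated molecules at ωB97M-V/def2-TZVP//B3LYP-D3(BJ)/def2-SVP in the gas phase goes with the lower reaction energy between the separate, relaxed molecules of the two sides, in the other two with the higher; in two further pairs the barrier differs though the reaction energy does not.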